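A first glance at the drawn reaction, `FC(F)(F)c1cccc([C:1]([CH:2]=[C:4]=[O:9])=[O:6])c1.[CH2:10]=[O:7]>>FC(F)(F)c1cccc([C:1]2=[CH:2][C:4](=[O:9])[O:7][CH2:10][O:6]2)c1`, goes to a chain of four atoms, O6, C1, C2 and C4, and to the carbon-oxygen double bond of the small molecule. As drawn, from left to right, this step is a [4+2] cycloaddition of an alpha-oxoketene with a carbonyl compound to a 1,3-dioxin-4-one. Partner A is `[O:9]=[C:4]=[CH:2][C:1](=[O:6])c1cccc(C(F)(F)F)c1`, which bears C1, C2, C4, O6 and O9, and partner B is `[CH2:10]=[O:7]`, which bears O7 and C10. The new bonds are O6-C10 and C4-O7. In the drawing, C1-C2 rises to a double bond, O6-C1 drops to a single bond, C2-C4 drops to a single bond, and C10-O7 drops to a single bond. The drawn product holds a six-membered ring with two ring oxygens, and the aryl ring with its trifluoromethyl group stands on C1.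

The forecaster reasoned that C4 should be the most electrophilic site of the ketene. It judged that O7 should be a reasonable nucleophile. From these two thoughts the forecaster concluded that C4-O7 should be a partially formed single bond at the transition state. The other contact was expected to look quite different. The forecaster thought that O6 would be a weakly nucleophilic carbonyl oxygen. It argued that C10 would become electrophilic only once O7 had started to donate electron density (a mistake, since this carbonyl carbon is electrophilic from the start), and that O6-C10 should therefore lag and stay a long contact. The forecaster judged that the trifluoromethyl group would make the ketene more electrophilic and O6 less basic, and that these effects should roughly cancel. For the height of the barrier, the forecaster reasoned that O7 would attack C4 through an in-plane lone pair. It expected the out-of-plane pi system of the acyl fragment to be disturbed very little, and it inferred that such an orbital arrangement should carry a low barrier. The forecaster also reasoned that turning the ketene and the carbonyl into a stable conjugated ring should release energy. With a low barrier and that release of energy, the transition state would be expected to lie early.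

The calculation locates a saddle point with a single imaginary frequency of 155i cm-1. Its geometry has C4-O7 measuring 2.16 Å at the transition state. The forecast of 1.82 Å for C4-O7 is 0.34 Å shorter than the calculated value. The contact between O6 and C10 comes out with O6-C10 measuring 2.20 Å. The forecast of 2.35 Å for O6-C10 is 0.15 Å longer than the calculated value and counts as a hit. The finished ring has O6-C10 measuring 1.42 Å at the product end of the path and C4-O7 measuring 1.38 Å. Motion along the reaction coordinate involves both contacts: of the stretching of the two forming bonds in the imaginary mode, C4-O7 makes up 71%.

How far have the bonds come at this point? By bond order is meant the Wiberg bond order in the IAO basis, by charge the IAO charge, at B3LYP-D3(BJ)/def2-SVP. The two new bonds stand at an O6-C10 bond order of 0.16 at the transition state and a C4-O7 bond order of 0.17. In the framework of the ketene, the calculation has a C1-C2 bond order of 1.17, an O6-C1 bond order of 1.63 and a C2-C4 bond order of 1.48. The remaining two carbon-oxygen bonds show a C10-O7 bond order of 1.77 and an O9-C4 bond order of 2.08. O6-C10 stands at 15% of its change in bond order, and C4-O7 stands at 17% of its change in bond order. In both length and bond order, O6-C10 lags much less than the forecaster expected. The two forming bonds have made 16% of their change in bond order on average. The blind forecast that the transition state would be early holds: the saddle point is early.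

Among the frontier orbitals of the two molecules, the gap from the HOMO of partner B to the LUMO of partner A at B3LYP-D3(BJ)/def2-SVP, 5.1 eV, is smaller than the gap from the HOMO of partner A to the LUMO of partner B at B3LYP-D3(BJ)/def2-SVP, 6.1 eV. The energies come next, and unless something else is named, an energy here is an enthalpy at ωB97X-D/def2-TZVP on geometries from B3LYP-D3(BJ)/def2-SVP in the gas phase, and a barrier is counted from the separated molecules. On the cost of deformation, the electronic distortion energy of partner B at B3LYP-D3(BJ)/def2-SVP in the gas phase, 1.0 kcal/mol, is smaller than that of partner A, 8.5 kcal/mol. Against that cost stands an electronic interaction energy of -13.1 kcal/mol between the two distorted partners at the transition state at B3LYP-D3(BJ)/def2-SVP in the gas phase. For the step as a whole, the calculation has a -29.7 kcal/mol reaction energy in enthalpy between the separate, relaxed molecules of the two sides at ωB97X-D/def2-TZVP//B3LYP-D3(BJ)/def2-SVP in the gas phase. The climb to the saddle point appears as a 4.1 kcal/mol barrier in enthalpy above the separated molecules at ωB97X-D/6-311+G(d,p)//B3LYP-D3(BJ)/def2-SVP in the gas phase. Next to it stands a 4.5 kcal/mol barrier in enthalpy above the separated molecules at ωB97X-D/def2-TZVP//B3LYP-D3(BJ)/def2-SVP in the gas phase. The blind forecast of 8.5 kcal/mol for the barrier in enthalpy above the separated molecules at ωB97X-D/def2-TZVP//B3LYP-D3(BJ)/def2-SVP in the gas phase lies 4.0 kcal/mol over the calculated value.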